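Exam question: what happens to the four-membered ring closure of `N/[CH:3]=[C:8](\N)[N:9]=[C:6](N)N` when the hydrogen on C3 is replaced by a methyl group, as in `C/C(N)=C(/N)N=C(N)N`?

Start with the drawn structures. Both chains run C3, C8, N9, C6. C3 is doubly bonded to C8 and carries an amino group, C8 carries an amino group of its own, N9 is doubly bonded to C6, and C6 carries two amino groups. The one difference is the remaining group on C3, a hydrogen in one member and a methyl group in the other. The reaction is `N[C:6](N)=[N:9]/[C:8](N)=[CH:3]/N>>N[C:6]1(N)[N:9]=[C:8](N)[CH:3]1N`. C6-C3 forms and closes the ring, C8-C3 drops to a single bond, C8-N9 rises to a double bond, and C6-N9 drops to a single bond. The varied group sits directly on C3, an atom that gains a bond.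

The forecaster reasoned that a methyl group on a doubly bonded carbon would stabilise that alkene. It argued that this help would vanish as C3 becomes saturated, which should push the barrier up for the methyl member. The forecaster pictured the two termini rotating toward each other until C3 and C6 meet. In the hydrogen member the small hydrogen should tuck out of the way. The methyl group would have to be forced into a quaternary carbon inside the small ring, up against the two amino groups on C6. Any electronic help from the methyl group should be minor, because the amino group already on C3 would dominate the electron richness of that atom. The forecaster concluded that the hydrogen member would have the lower barrier, and it guessed a definite size for the gap.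

Unless something else is named, an energy here is an electronic energy at ωB97M-V/def2-TZVP on geometries from B3LYP-D3(BJ)/def2-SVP in the gas phase, and a barrier is counted from the minimum at the reactant end of the path. On the order of the two members, the blind forecast that the hydrogen member would have the lower barrier holds: the barrier in electronic energy above the minimum at the reactant end of the path at ωB97M-V/def2-TZVP//B3LYP-D3(BJ)/def2-SVP in the gas phase for the methyl member, 39.4 kcal/mol, is higher than that for the hydrogen member, 37.8 kcal/mol. The blind forecast of 2.0 kcal/mol for the gap by which the hydrogen member would lie below the other, both barriers taken in electronic energy above the minimum at the reactant end of the path at ωB97M-V/def2-TZVP//B3LYP-D3(BJ)/def2-SVP in the gas phase, came out 0.4 kcal/mol too large, which counts as a hit. Side by side in the calculation, the barrier in electronic energy above the minimum at the reactant end of the path at ωB97M-V/def2-TZVP//B3LYP-D3(BJ)/def2-SVP in the gas phase of the methyl member lies 1.6 kcal/mol above that of the hydrogen member.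

Next come the transition states, each with its ring of four reacting atoms. By bond order is meant the Wiberg bond order in the IAO basis, by charge the IAO charge, at B3LYP-D3(BJ)/def2-SVP. The group stands on C3. The bond to ask about next is C6-C3, the new bond at that atom. C6-C3 at the transition state of the methyl member, 2.21 Å, is longer than that bond at the transition state of the hydrogen member, 2.16 Å. The transition state is central in both members.

The charges at the two ends of that bond come next. At the atom carrying the group, the charge on C3 at the transition state of the hydrogen member, -0.22 e, is more negative than that at the transition state of the methyl member, -0.06 e. At the other end of the new bond, the charge on C6 at the transition state of the hydrogen member, 0.33 e, and that at the transition state of the methyl member, 0.32 e, are about the same.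

The step ends at the products `NC1=NC(N)(N)C1N` and `CC1(N)C(N)=NC1(N)N`, and the reaction energy in electronic energy between the minima at the two ends of the path at ωB97M-V/def2-TZVP//B3LYP-D3(BJ)/def2-SVP in the gas phase for the hydrogen member, 12.0 kcal/mol, is higher than that for the methyl member, 10.9 kcal/mol.

For comparison, the hydrogen member has a barrier of 37.9 kcal/mol in electronic energy above the minimum at the reactant end of the path at B3LYP-D3(BJ)/def2-SVP in the gas phase for the hydrogen member. The methyl member has a barrier of 38.8 kcal/mol in electronic energy above the minimum at the reactant end of the path at B3LYP-D3(BJ)/def2-SVP in the gas phase for the methyl member.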